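Notes to self on one step. The forecaster could see the structures, the bonds that change, the level, the medium and what was asked; it could see no number of the calculation.

The step as drawn: `C[N+:3](C)([CH2:6][C:4](OC(F)(F)F)=[CH2:1])[O-:2]>>C[N:3](C)[O:2][CH2:1][C:4](OC(F)(F)F)=[CH2:6]`.

The step drawn here, read from left to right, is a [2,3]-Meisenheimer rearrangement of an allylic amine oxide.

Reading the left side: N3 carries two methyl groups, a formal plus charge and O2, which carries a formal minus charge. The fourth group on N3 is the methylene C6, joined to C4. C4 bears the trifluoromethoxy group and a double bond to the terminal carbon C1. No bond joins O2 and C1 here. On the right, O2 sits between N3 and C1, N3 has parted from C6, and the double bond runs from C4 to C6. So C1-O2 forms and C6-N3 breaks. In the same step, C1-C4 drops to a single bond and C4-C6 rises to a double bond.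

The forecaster pictured one cyclic transition state with C6-N3 loosening and O2 reaching for C1. The forecaster reasoned that the step would turn a charge-separated amine oxide into a neutral product with a normal oxygen-carbon single bond. The forecaster concluded that the driving force should be large and that the transition state should sit early. The new bond should still be long there and the old bond should be only modestly stretched.

The forecaster thought that the two methyl groups on N3 would help O2 attack C1. The forecaster reasoned that the trifluoromethoxy group on the central carbon C4 would perturb the barrier only slightly. The forecaster thought that this group might make C1 a bit more open to attack by O2 and that it might weaken C6-N3 a little. The forecaster expected a barrier typical of this family of rearrangements. For the lengths, the forecaster reasoned from the same early picture to one figure for C1-O2 and one for C6-N3.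

Now for what the calculation gives. Energies are given in electronic energy at ωB97M-V/def2-TZVP//B3LYP-D3(BJ)/def2-SVP in the gas phase and a barrier is counted from the reactant at its lowest located minimum, unless something else is named.

The calculation gives a barrier of 20.9 kcal/mol in electronic energy above the reactant at its lowest located minimum at ωB97M-V/def2-TZVP//B3LYP-D3(BJ)/def2-SVP in the gas phase. The blind forecast of 22.0 kcal/mol for the barrier in electronic energy above the reactant at its lowest located minimum at ωB97M-V/def2-TZVP//B3LYP-D3(BJ)/def2-SVP in the gas phase proved 1.1 kcal/mol too high, which counts as a hit.

Over the whole step the balance is a reaction energy of -13.8 kcal/mol in electronic energy between the reactant and the product, each at its lowest located minimum at ωB97M-V/def2-TZVP//B3LYP-D3(BJ)/def2-SVP in the gas phase.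

Next the geometry, with the forming bond. The optimised structure has C1-O2 measuring 2.13 Å at the transition state. The forecast of 2.05 Å for C1-O2 proved 0.08 Å too short, which counts as a hit. For comparison, the finished bond appears as C1-O2 measuring 1.41 Å at the product end of the path.

The breaking bond enters the path as C6-N3 measuring 1.54 Å at the reactant end of the path. The computed saddle structure then has C6-N3 measuring 2.16 Å at the transition state. The forecast of 2.15 Å for C6-N3 proved 0.01 Å too short, which counts as a hit.

Lengths alone leave open how far each bond has changed, so bond orders and charges come next. Charges are IAO charges and bond orders are Wiberg bond orders in the IAO basis, at B3LYP-D3(BJ)/def2-SVP.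

The two bonds that form and break stand at a bond order of 0.34 for C1-O2 at the transition state and a bond order of 0.35 for C6-N3. Along the carbon chain the same structure has a bond order of 1.41 for C4-C6 and a bond order of 1.49 for C1-C4.

For the charges, the oxygen pairs a charge of -0.71 e on O2 at the reactant end of the path with a charge of -0.45 e on O2 at the transition state. The nitrogen pairs a charge of 0.29 e on N3 at the reactant end of the path with a charge of 0.16 e on N3 at the transition state.

Then the progress of the two drawn bonds: C1-O2 has covered 33% of the way to its product bond order, and C6-N3 has covered 61% of the way to its product bond order. C6-N3 is further along than C1-O2 at the transition state. On average the two forming and breaking bonds stand at 47% of their change in bond order at the transition state.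

The blind forecast that the transition state would be early does not hold: this is a central transition state.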